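`Nc1nc[cH:8][cH:2][n:9]1`

Before any energy is trusted, ask which bonds have to change. C2-H2 breaks and C8-H2 forms: the hydrogen H2 leaves the ring carbon C2 and moves to its neighbour C8. Written out with labels, the step is `Nc1nc[cH:8][cH:2][n:9]1>>NC1=[N+:9]=[C-:2][CH2:8]C=N1`.

What can be read off the drawing alone? The reactant `Nc1nc[cH:8][cH:2][n:9]1` is a six-membered ring with two ring nitrogens and an amino group on the carbon between them. C2 is bonded to C8 on one side and to N9 on the other. In the product `NC1=[N+:9]=[C-:2][CH2:8]C=N1` C8 carries two hydrogens, C2 carries none and is drawn with a negative formal charge, and N9 is drawn with a positive one. At the saddle point the reacting atoms C2, H2 and C8 form a ring of three atoms.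

Where do the geometries come from? The saddle point and the minima on both sides of it were optimised at B3LYP-D3(BJ)/def2-SVP in the gas phase; every other level named below is a single point on those structures. That leaves the questions a sceptic has to put. How high is the barrier for moving H2 across? How many kilocalories does that number move when the level is exchanged? And what belongs to the dispersion term alone?

A convention is needed before the answers: energies are given in electronic energy at B3LYP-D3(BJ)/def2-SVP in the gas phase, unless something else is named, and a barrier is counted from the minimum at the reactant end of the path.

Take the dispersion term to begin with. The calculation gives that at B3LYP-D3(BJ)/def2-SVP, in electronic energy, the D3(BJ) dispersion term moves the barrier, counted from the minimum at the reactant end of the path, by 0.1 kcal/mol, which counts as about the same.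

Next comes another level with another basis set. Here the calculation gives that in electronic energy in the gas phase, the change from B3LYP-D3(BJ)/def2-SVP to M06-2X/def2-TZVP//B3LYP-D3(BJ)/def2-SVP moves the barrier, counted from the minimum at the reactant end of the path, by 0.5 kcal/mol, which counts as about the same.

One level of the series remains. For it the calculation gives that in electronic energy in the gas phase, the change from B3LYP-D3(BJ)/def2-SVP to ωB97M-V/def2-TZVP//B3LYP-D3(BJ)/def2-SVP lowers the barrier, counted from the minimum at the reactant end of the path, by 1.1 kcal/mol.

With the shifts known, what are the barriers themselves? According to the calculation, on the geometries optimised at B3LYP-D3(BJ)/def2-SVP, the saddle point's and those of the minima on both sides, the barrier in electronic energy above the minimum at the reactant end of the path in the gas phase comes to 97.0 kcal/mol at B3LYP-D3(BJ)/def2-SVP, 97.0 kcal/mol at B3LYP/def2-SVP, 97.5 kcal/mol at M06-2X/def2-TZVP and 95.9 kcal/mol at ωB97M-V/def2-TZVP.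

What about the energy of the product end against the reactant end? At the geometry's own level the calculation gives a reaction energy of 75.3 kcal/mol in electronic energy between the minima at the two ends of the path at B3LYP-D3(BJ)/def2-SVP in the gas phase. With the dispersion term left out it gives a reaction energy of 75.4 kcal/mol in electronic energy between the minima at the two ends of the path at B3LYP/def2-SVP//B3LYP-D3(BJ)/def2-SVP in the gas phase. The next level in the series gives a reaction energy of 77.0 kcal/mol in electronic energy between the minima at the two ends of the path at M06-2X/def2-TZVP//B3LYP-D3(BJ)/def2-SVP in the gas phase. The remaining level gives a reaction energy of 77.1 kcal/mol in electronic energy between the minima at the two ends of the path at ωB97M-V/def2-TZVP//B3LYP-D3(BJ)/def2-SVP in the gas phase.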